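`CCCc1cc[c:2](-[c:6]2[n:3][o:8][c:7](=O)[o:5]2)s1`

The reactant carries a five-membered ring of two carbons, two oxygens and one nitrogen, with a carbonyl group in it. In that ring C6 is flanked by N3 and O5, and it bears a sulfur-containing ring through C2. O8 links N3 to C7, and C7 carries the carbonyl oxygen and closes the ring to O5. C2 stands next to the sulfur, and the other carbon next to the sulfur carries a propyl chain.

The step as drawn is `CCCc1cc[c:2](-[c:6]2[n:3][o:8][c:7](=O)[o:5]2)s1>>CCCc1cc[c:2]([N:3]=[C:6]=[O:5])s1.O=[C:7]=[O:8]`.

As drawn, from left to right, this step is a loss of carbon dioxide from a dioxazolone to an isocyanate (the Lossen type).

C2-N3 forms, and C2-C6, N3-O8 and C7-O5 break.

Which of these should give way first? From the structures the forecaster reasoned that N3-O8 was the weakest link of the ring. It expected N3-O8 to change before C7-O5. The forecaster thought that C7-O5 would give way only once N3-O8 was largely gone. It expected one transition state and two recognizable stages: cleavage of N3-O8 with the sulfur ring moving to N3, then loss of carbon dioxide. A saddle point with N3-O8 stretched and little else changed should sit in the middle of the path. The forecaster argued that the propyl-bearing ring should be a good migrating group and should lower the barrier somewhat.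

Two conventions govern the numbers from here on. For the energies, unless the sentence names something else, read every energy as electronic energy at B3LYP-D3(BJ)/def2-SVP in the gas phase and every barrier as measured from the minimum at the reactant end of the path. For the bonds, the bond orders are of Wiberg's kind, in the IAO basis.

Where does the transition state lie? The transition state lies at 32% of the stretch of the path in which the bonds change. The atoms to look at there are N3, O8, C7, O5 and C2. 32% of the way along the stretch of the path in which the bonds change, the electronic energy at B3LYP-D3(BJ)/def2-SVP in the gas phase lies 39.7 kcal/mol above the minimum at the reactant end of the path; C2-N3 measures 2.10 Å (bond order 0.21), C2-C6 measures 1.50 Å (0.90), N3-O8 measures 1.95 Å (0.34), C7-O5 measures 2.02 Å (0.26). With C7-O5 already largely broken there, the guesses that it would lag far behind N3-O8 and that little but N3-O8 would have changed do not hold. The blind forecast that the transition state would be central holds: judged by how far the bond changes have come at the transition state, 44% on average (under 40% early, over 60% late), the transition state is central; the per cent of the stretch says where it lies on the way, which is another measure.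

How high is the climb? The calculation arrives at a 43.3 kcal/mol barrier in electronic energy above the minimum at the reactant end of the path at ωB97M-V/def2-TZVP//B3LYP-D3(BJ)/def2-SVP in the gas phase. The path itself has a 39.7 kcal/mol barrier in electronic energy above the minimum at the reactant end of the path at B3LYP-D3(BJ)/def2-SVP in the gas phase. The blind forecast of 31.0 kcal/mol for the barrier in electronic energy above the minimum at the reactant end of the path at B3LYP-D3(BJ)/def2-SVP in the gas phase turned out 8.7 kcal/mol too low.

Do the bonds change together or one after the other? Along the path C2-N3 lags behind N3-O8, and along the path C2-C6 lags behind C7-O5. As for N3-O8 and C7-O5, the blind forecast that N3-O8 would change before C7-O5 along the path has the numbers leaning against it: at the transition state they put C7-O5 ahead, though not by enough on every measure for a firm call.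

What of the shape of the path? The forecast that the path would run in two stages does not hold: the path has a single stage.

What has become of C2-N3 and C2-C6 at the close of the stretch? 99% of the way along the stretch of the path in which the bonds change, the electronic energy at B3LYP-D3(BJ)/def2-SVP in the gas phase lies 14.6 kcal/mol below the minimum at the reactant end of the path; C2-N3 measures 1.43 Å (bond order 0.96), C2-C6 measures 2.05 Å (0.09), N3-O8 measures 2.74 Å (0.00), C7-O5 measures 2.57 Å (0.01).

From the point at 99% of that stretch the energy has 28.7 kcal/mol yet to fall to the minimum at the product end of the path. The calculation finds a -43.3 kcal/mol reaction energy in electronic energy between the minima at the two ends of the path at B3LYP-D3(BJ)/def2-SVP in the gas phase.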